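How many ways can these two molecules join, and what does each way look like at its transition state?

Good question, and the drawings alone answer part of it, so let us read them before we touch any energy. One molecule is `C/[N+:1]([O-:3])=[CH:5]/C1CC1`. Here C5 carries a cyclopropyl group and a hydrogen, and it is double-bonded to N1. N1 carries a methyl group and a formal positive charge, and O3, bonded to N1, has a formal negative charge. The other molecule is `O=C1OC[CH:9]=[CH:7]1`, a lactone whose ring has five atoms. In that ring C7 stands next to the carbonyl carbon. C9 stands next to the ring methylene, and that methylene is bonded to the ring oxygen. C7 and C9 are the two ends of the double bond.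

Now the fork. Two bonds must form, one from C5 and one from O3, and the two alkene carbons can accept them in two ways. Paths 1 and 2 join C5 to C7 and O3 to C9, as in `C/[N+:1]([O-:3])=[CH:5]/C1CC1.O=C1OC[CH:9]=[CH:7]1>>C[N:1]1[O:3][C@@H:9]2COC(=O)[C@@H:7]2[C@H:5]1C1CC1`. Paths 3 and 4 join C5 to C9 and O3 to C7, as in `C/[N+:1]([O-:3])=[CH:5]/C1CC1.O=C1OC[CH:9]=[CH:7]1>>C[N:1]1[O:3][C@@H:7]2C(=O)OC[C@@H:9]2[C@@H:5]1C1CC1`. Each pair then splits by shape: path 1 and path 3 go through an endo transition state, path 2 and path 4 through an exo one.

What might one say from the structures alone? The forecaster reasoned that the carbonyl would polarise the alkene and leave C9 as its electrophilic end. It reasoned that O3 would be the nucleophilic end of the dipole and would bond to C9 with C5 closing onto C7. The forecaster expected that paths 3 and 4 would suffer a mismatch of polarity and that both would sit above paths 1 and 2. The forecaster expected that the exo path would lie below the endo path within each pair. It thought that the barriers would rise in the order path 2, path 1, path 4, path 3.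

Unless something else is named, barriers are counted from the separated molecules and given in electronic energy, in the gas phase, at ωB97M-V/def2-TZVP//B3LYP-D3(BJ)/def2-SVP. The blind forecast that the barriers would rise in the order path 2, path 1, path 4 and path 3 holds as far as the calculation tells them apart: in rising order of the barrier in electronic energy above the separated molecules at ωB97M-V/def2-TZVP//B3LYP-D3(BJ)/def2-SVP in the gas phase: path 2, 7.3 kcal/mol; path 1, 8.9 kcal/mol; path 3, 14.3 kcal/mol, and path 4, 15.3 kcal/mol, about the same.

Let us now look at the transition states one at a time. By bond order is meant the Wiberg bond order in the IAO basis, at B3LYP-D3(BJ)/def2-SVP. The transition state is central in all four paths.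

Start with path 4, where the optimised structure has lengths of 2.12 Å for C5-C9 and 2.08 Å for O3-C7 at the transition state of path 4. C5-C9 has made 48% of its change in bond order, while O3-C7 has made 37% of its change in bond order.

Its endo partner, path 3, joins the same atoms and shows lengths of 2.03 Å for C5-C9 and 2.15 Å for O3-C7 at the transition state of path 3. C5-C9 has made 50% of its change in bond order, while O3-C7 has made 34% of its change in bond order. C5-C9 is further along than O3-C7 at the transition state of path 3.

Turn now to the other way of joining the two molecules. Path 1 has lengths of 2.18 Å for C5-C7 and 1.94 Å for O3-C9 at the transition state of path 1. C5-C7 has made 39% of its change in bond order, while O3-C9 has made 48% of its change in bond order.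

Its exo partner, path 2, has lengths of 2.24 Å for C5-C7 and 1.93 Å for O3-C9 at the transition state of path 2. C5-C7 has made 38% of its change in bond order, while O3-C9 has made 48% of its change in bond order.

With all four geometries in view, we can set the paths beside each other, beginning with the pair that joins C5 to C7. Path 2 is favoured over path 1, of the paths computed, and the barrier in electronic energy above the separated molecules at ωB97M-V/def2-TZVP//B3LYP-D3(BJ)/def2-SVP in the gas phase of path 2 lies 1.6 kcal/mol below that of path 1. Beside path 3, the barrier in electronic energy above the separated molecules at ωB97M-V/def2-TZVP//B3LYP-D3(BJ)/def2-SVP in the gas phase of path 2 lies 7.0 kcal/mol below that of path 3. Beside path 4, the barrier in electronic energy above the separated molecules at ωB97M-V/def2-TZVP//B3LYP-D3(BJ)/def2-SVP in the gas phase of path 2 lies 8.0 kcal/mol below that of path 4. Across the four paths the calculation spans a range of 8.0 kcal/mol between the lowest and the highest value of the barrier in electronic energy above the separated molecules at ωB97M-V/def2-TZVP//B3LYP-D3(BJ)/def2-SVP in the gas phase in the series.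

One last thing to look at is where each path ends up. Now the reaction energies. In rising order of the reaction energy in electronic energy between the separate, relaxed molecules of the two sides at ωB97M-V/def2-TZVP//B3LYP-D3(BJ)/def2-SVP in the gas phase: path 2, -33.2 kcal/mol; path 1, -32.1 kcal/mol; path 4, -28.7 kcal/mol; path 3, -26.8 kcal/mol. Does the reaction energy go along with the barrier here? Among the four paths, in every pair that differs in both, the lower barrier in electronic energy above the separated molecules at ωB97M-V/def2-TZVP//B3LYP-D3(BJ)/def2-SVP in the gas phase goes with the lower reaction energy between the separate, relaxed molecules of the two sides.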